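`c1ccc(-c2cc[c:8]([N:6]=[N+:3]=[N-:7])[n:2]c2)cc1`

Three bonds are at stake here: N2-N7 has to be made, while C8-N6 and N3-N7 change their order, as you can follow in the labelled reaction `c1ccc(-c2cc[c:8]([N:6]=[N+:3]=[N-:7])[n:2]c2)cc1>>c1ccc(-c2cc[c:8]3[n:6][n:3][n:7][n:2]3c2)cc1`.

As drawn, from left to right, this step is an azide-tetrazole ring closure.

What are you looking at on the left? The molecule `[N-:7]=[N+:3]=[N:6][c:8]1ccc(-c2ccccc2)c[n:2]1` is a pyridine ring with two substituents. C8 is the ring carbon that carries the azide group, and N2, the ring nitrogen, stands right beside it. The azide is a chain of three nitrogens: N6 is attached to C8, N3 sits in the middle with a formal positive charge, and N7 is the end atom with a formal negative charge. The second substituent is a phenyl group. Where does it stand? On the ring carbon opposite C8, three ring bonds from C8 in either direction and two ring bonds from N2. Between that carbon and N2 lies a ring carbon that bears a hydrogen, and the other neighbour of C8 bears a hydrogen as well.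

And on the right? The molecule `c1ccc(-c2cc[c:8]3[n:6][n:3][n:7][n:2]3c2)cc1` has no formal charges as drawn. The end of the azide chain now sits on the ring nitrogen. Count around the new ring: C8, N6, N3, N7, N2. That makes five atoms, four of them nitrogen, and this tetrazole ring shares C8 and N2 with the six-membered pyridine ring. The phenyl group stays on its carbon, untouched.

Which bonds change, then? One bond forms, N2-N7, and none breaks as drawn: every atom keeps the neighbours it had, and the one new link closes the ring. C8-N6, drawn single in the azide, gains double-bond character in the new ring. N3-N7, drawn double in the azide, ends up as a bond of the tetrazole ring.

What do the reacting atoms bear beyond that? C8 carries the azide chain, N7 carries nothing but its bond to N3, and N2 carries no substituent at all. The one group outside the ring system is the phenyl group.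

Energies are electronic, at B3LYP-D3(BJ)/def2-SVP in the gas phase, counted from the minimum at the reactant end of the path; how far a bond has come means the share made of its change in Wiberg bond order between the path's two ends. The step has a barrier of 20.6 kcal/mol and a reaction energy of +1.5 kcal/mol. The saddle point in numbers: N2-N7 1.98 Å (bond order 0.45). The 382 steps of its class, computed alike, have a median of 36% for how far the forming bond has come at the saddle point, and eight of ten lie between 23% and 39%; here it is 37%: this step lies inside that span. Halved at the median of their reaction energies, +0.9 kcal/mol, these steps show a median of 25% at the saddle points of the half with the lower reaction energies and of 38% in the other half: in this class the bonds have come less far at the saddle points of the steps with the lower reaction energies; this step is of the half with the higher reaction energies. Beside two other classes computed alike, from the most downhill on, each with its median reaction energy and the median of how far the bonds have come at its saddle points: 274 steps of the kind a retro-Diels-Alder loss of dinitrogen from a 3,6-dihydropyridazine to a diene: -31.5 kcal/mol, 38%; 657 steps of the kind a 1,3-dipolar cycloaddition of a diazo compound to an alkene: -23.3 kcal/mol, 34%; this step's own class, 382 steps: +0.9 kcal/mol, 36%. In this step's class the bonds have come within 13 points of the class's median in eight of ten or more of the steps: so much to allow for on a next step of the class; less far the lower that next step's reaction energy. On the same geometries the more reliable ωB97M-V/def2-TZVP gives this step a reaction energy of -4.4 kcal/mol. In electronic energy the step is therefore downhill, not uphill. At ωB97M-V/def2-TZVP the median reaction energy for this step's class would be about -5 kcal/mol in place of +0.9 kcal/mol, so over half of the steps counted for it are downhill, not uphill. At ωB97M-V/def2-TZVP the median reaction energy for the 1,3-dipolar cycloaddition of a diazo compound to an alkene would be about -31 kcal/mol in place of -23.3 kcal/mol.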